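In `CC[C@@]1(C(=O)OC)C[C@:9]2(C)[N:7]=[CH:6][C@H:4]1[N:2]=[N:3]2>>CC[C@@]1(C(=O)OC)C[C:9](C)=[N:7][CH:6]=[CH:4]1.[N:2]#[N:3]`, the bonds to break are C9-N3 and N2-C4, and the bonds to make are a second bond within C9-N7, a second bond within C4-C6 and a third bond within N3-N2. As drawn, from left to right, this step is a retro-Diels-Alder loss of dinitrogen from the bicyclic adduct of an azine and an alkene. The reactant `CC[C@@]1(C(=O)OC)C[C@:9]2(C)[N:7]=[CH:6][C@H:4]1[N:2]=[N:3]2` is a bicycle whose two bridgeheads, C9 and C4, are linked by three bridges of two atoms each. One bridge consists of N3 and N2, joined by a double bond, with N3 on C9 and N2 on C4. Another consists of N7 and C6, also joined by a double bond, with N7 on C9 and C6 on C4. The third consists of a methylene group on C9 and, on C4, a ring carbon that carries an ethyl group and a methyl ester group. Bridgehead C9 carries a methyl group as its fourth substituent, and bridgehead C4 carries a hydrogen atom; C6 bears a hydrogen atom as well, and N7 bears none. The product side holds two molecules. Dinitrogen `[N:2]#[N:3]` consists of N2 and N3 alone. The other product, `CC[C@]1(C(=O)OC)[CH:4]=[CH:6][N:7]=[C:9](C)C1`, is a single six-membered ring with N7 as its one nitrogen atom. In that ring, C6-N7 drops to a single bond, which links the two double bonds C9-N7 and C4-C6. The methyl group stands on the carbon end of C9-N7, and C4 and C6 each bear one hydrogen atom. The energies are electronic, in the gas phase; a reaction energy is the difference between the separate, relaxed molecules of the two sides; the geometries come from B3LYP-D3(BJ)/def2-SVP and stay the same at both levels. The reaction energy of this step is -32.5 kcal/mol at B3LYP-D3(BJ)/def2-SVP, -38.6 kcal/mol at B3LYP-D3(BJ)/def2-TZVP; the shift is -6.1 kcal/mol. Over 538 counted steps of this class, the median shift is -5.9 kcal/mol and eight of ten fall between -6.4 kcal/mol and -5.3 kcal/mol; this step is among those counted and lies inside that span. Given a further step of the class, its reaction energy at B3LYP-D3(BJ)/def2-SVP less 5.9 kcal/mol stands for the one at B3LYP-D3(BJ)/def2-TZVP, give or take 0.6 kcal/mol (how far that span reaches from its median); the margin is on the shift between the two levels alone, not on how accurate either level is. Applied to this step, the rule turns -32.5 kcal/mol into -38.4 kcal/mol (less 5.9 kcal/mol); the value computed at B3LYP-D3(BJ)/def2-TZVP is -38.6 kcal/mol, a gap of 0.2 kcal/mol, inside the margin.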